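What happens when this nitrile oxide meets this nitrile, and how high is the barrier?

Let us start with the structures as drawn: `C=C[C:9]#[N+:4][O-:6].COC[C:2]#[N:1]>>C=C[c:9]1[n:4][o:6][c:2](COC)[n:1]1`. The step drawn here, read from left to right, is a 1,3-dipolar cycloaddition of a nitrile oxide to a nitrile.

Look at what sits on the reacting atoms. In the nitrile oxide, C9 carries a vinyl group and is joined by a triple bond to N4. The two carbons of the vinyl group have no labels, and none of their bonds changes in this step. N4 bears a formal positive charge and has O6 as its other neighbour. O6 bears a formal negative charge and carries no further group.

In the nitrile, methoxyacetonitrile, C2 carries a methylene group, and that methylene holds an ether oxygen with its methyl group. This ether oxygen is a different atom from O6. C2 is joined by a triple bond to N1, and N1 carries no further group.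

Two bonds form between the two molecules: C9-N1, from the carbon of the nitrile oxide to the nitrogen of the nitrile, and O6-C2, from the oxygen of the nitrile oxide to the carbon of the nitrile. Read in one Kekulé form of the product, C9-N4 drops to a double bond, and N1-C2 drops to a double bond. N4-O6 is drawn as a single bond on both sides of the arrow.

The product has a new five-membered ring of C9, N4, O6, C2 and N1, an oxadiazole, and the formal charges on N4 and O6 are gone. C9 now bears the vinyl group and ring bonds to N4 and N1, and C2 bears the methoxymethyl group and ring bonds to O6 and N1.

Geometries from B3LYP-D3(BJ)/def2-SVP; on them electronic energies in the gas phase, barriers from the separated molecules. At B3LYP-D3(BJ)/def2-SVP this step's barrier is 7.3 kcal/mol, at ωB97M-V/def2-TZVP 10.6 kcal/mol: a move by +3.3 kcal/mol. Among the 63 steps of its class computed alike the median move is +3.8 kcal/mol; between +3.1 kcal/mol and +4.5 kcal/mol lie eight of ten: this step lies inside that span. For a next step of this class computed alike: add the class's median to the barrier at B3LYP-D3(BJ)/def2-SVP and allow for 0.7 kcal/mol: in eight of ten or more of these steps the sum lay that near the barrier at ωB97M-V/def2-TZVP. For this step too the sum came within the allowance: 11.1 kcal/mol, 0.5 kcal/mol from its barrier at ωB97M-V/def2-TZVP; taken as it is, the barrier at B3LYP-D3(BJ)/def2-SVP misses that at ωB97M-V/def2-TZVP by 3.3 kcal/mol; this step is itself among the 63 steps counted.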